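What can be read off the structures before any calculation? The phenyl member is drawn as `C/[N:4]=[N+:9](\C)[N-:8]c1ccccc1.Cl[C:2]#[CH:7]>>C[N:4]1[N:9](C)[N:8](c2ccccc2)[CH:7]=[C:2]1Cl`, and the ethoxycarbonyl member as `CCOC(=O)[N-:8]/[N+:9](C)=[N:4]/C.Cl[C:2]#[CH:7]>>CCOC(=O)[N:8]1[N:9](C)[N:4](C)[C:2](Cl)=[CH:7]1`. The group that varies sits on N8, an atom that gains a bond, and N8 carries the formal negative charge of the nitrogen chain. N9, next to it, bears a methyl group and the formal positive charge, and N4 bears a methyl group. Chlorine sits on C2 and hydrogen on C7. N4-C2 and N8-C7 form, and a five-membered ring of three nitrogens and two carbons closes.

What could one guess from this alone? The forecaster reasoned that the ethoxycarbonyl group would pull the negative charge of N8 into its carbonyl. It reasoned that this would stabilise the separated dipole and make N8 less nucleophilic. The forecaster thought that the phenyl group would delocalise the charge far less effectively. The forecaster expected the phenyl member to have the lower barrier, by a gap that would reflect acceptor strength.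

The level is ωB97M-V/def2-TZVP//B3LYP-D3(BJ)/def2-SVP in the gas phase and the energies are given in electronic energy, unless something else is named; a barrier is counted from the separated molecules. Now the barriers: the blind forecast that the phenyl member would have the lower barrier does not hold: the barrier in electronic energy above the separated molecules at ωB97M-V/def2-TZVP//B3LYP-D3(BJ)/def2-SVP in the gas phase for the ethoxycarbonyl member, 10.3 kcal/mol, is lower than that for the phenyl member, 15.2 kcal/mol. Across the one change, the barrier in electronic energy above the separated molecules at ωB97M-V/def2-TZVP//B3LYP-D3(BJ)/def2-SVP in the gas phase of the ethoxycarbonyl member lies 4.9 kcal/mol below that of the phenyl member. The blind forecast of 2.5 kcal/mol for the gap by which the phenyl member would lie below the other, both barriers taken in electronic energy above the separated molecules at ωB97M-V/def2-TZVP//B3LYP-D3(BJ)/def2-SVP in the gas phase, came out 7.4 kcal/mol too large.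

A barrier alone says nothing about how each transition state is built, and that has to be known next. The bond orders are of Wiberg's kind, in the IAO basis and the charges are IAO charges, at B3LYP-D3(BJ)/def2-SVP. The bond to ask about is N8-C7, closing on the atom that carries the group, and beside it N4-C2. How far has each come? At the transition state of the phenyl member, N4-C2 and N8-C7 are about equally far along, and at the transition state of the ethoxycarbonyl member, N8-C7 and N4-C2 are about equally far along. The two members are about the same in the share of its change in bond order that N4-C2 has made and the share of its change in bond order that N8-C7 has made, all at the transition state. And where on the path do these structures stand? The transition state is early in both members.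

What about the charges on the reacting atoms? Begin with the atom that bears the group: the charge on N8 at the transition state of the ethoxycarbonyl member, -0.27 e, is more negative than that at the transition state of the phenyl member, -0.22 e. Its partner in the new bond comes next: the charge on C7 at the transition state of the phenyl member, -0.24 e, is more negative than that at the transition state of the ethoxycarbonyl member, -0.21 e. At the other end of the dipole, the charge on N4 at the transition state of the phenyl member, -0.22 e, is more negative than that at the transition state of the ethoxycarbonyl member, -0.18 e. C2 shows -0.10 e on C2 at the transition state of the phenyl member and -0.12 e on C2 at the transition state of the ethoxycarbonyl member.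

Where does the step end? The reaction energy in electronic energy between the separate, relaxed molecules of the two sides at ωB97M-V/def2-TZVP//B3LYP-D3(BJ)/def2-SVP in the gas phase for the ethoxycarbonyl member, -68.4 kcal/mol, is lower than that for the phenyl member, -63.2 kcal/mol.

One check remains: what do the two barriers come to with the geometry's own method? The barrier in electronic energy above the separated molecules at B3LYP-D3(BJ)/def2-SVP in the gas phase for the ethoxycarbonyl member, 4.8 kcal/mol, is lower than that for the phenyl member, 11.4 kcal/mol.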